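The forecaster thought straight away of a dipole meeting a double bond on seeing this step: `COC(=O)[N:2]=[N+:4]=[N-:7].C[Se][CH:1]=[CH2:5]>>COC(=O)[N:2]1[N:4]=[N:7][CH2:5][C@@H:1]1[Se]C`. The step drawn here, read from left to right, is a 1,3-dipolar cycloaddition of an azide to an alkene. Partner A is `COC(=O)[N:2]=[N+:4]=[N-:7]`, which bears N2, N4 and N7, and partner B is `[CH2:5]=[CH:1][Se]C`, which bears C1 and C5.

Reading the drawing for myself, so that I have it later. N2 carries the ester group, N4 stands in the middle of the nitrogen chain and N7 is its far end. C1 carries the methylseleno group, and C5 is the bare methylene end of the vinyl unit. Two bonds form, N2-C1 and N7-C5, and the product is a five-membered ring made of N2, N4, N7, C5 and C1. In the drawing, C1-C5 drops to a single bond and N2-N4 drops to a single bond. The drawn product has a double bond between N4 and N7.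

Now the forecast, which came from the structures alone. The forecaster reasoned that the ester on N2 would make the azide electron-poor. The main orbital contact would then run from the filled pi orbital of the alkene to the empty pi orbital of the azide. The forecaster argued that the lone pair on selenium should act as a strong pi donor. That donation would put the biggest coefficient of the filled alkene orbital on C5. The empty azide orbital was thought to have its biggest coefficient on N7. Those two ends should pair up, and N7-C5 should run ahead of N2-C1. The forecaster pictured positive charge building up at C1, and it thought selenium would stabilise that charge. Both lengths were guessed from this picture, with N2-C1 clearly the longer of the two.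

The forecaster expected the selenium group to help as an activator of the alkene. It reasoned that the climb would still cost energy because the azide would have to bend and the alkene would have to pyramidalize. From those two thoughts the forecaster guessed a barrier above the complex of the two partners. The forecaster judged that one bond fairly advanced, the other still long and a strongly exothermic ring closure would add up to an early transition state.

Now the calculation. In the calculation the path has a single stage. The saddle point on that path has N2-C1 at 2.23 Å at the transition state. The forecast of 2.50 Å for N2-C1 was 0.27 Å too long. The methylene end meets the terminal nitrogen in N7-C5 at 2.06 Å. The forecast of 2.12 Å for N7-C5 was 0.06 Å too long, which counts as a hit. For scale, the finished ring has N2-C1 at 1.46 Å at the product end of the path and N7-C5 at 1.48 Å.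

Next, how far the bonds have come. By bond order is meant the Wiberg bond order in the IAO basis, at B3LYP-D3(BJ)/def2-SVP. The saddle point carries N2-C1 with a bond order of 0.27 at the transition state and N7-C5 with a bond order of 0.42. Inside the two partners the calculation has N2-N4 with a bond order of 1.34, C1-C5 with a bond order of 1.51 and N4-N7 with a bond order of 2.11. N2-C1 has covered 28% of the way to its product bond order, and N7-C5 has covered 42% of the way to its product bond order. The two forming bonds have made 35% of their change in bond order on average. The same structure has a synchronicity of 0.79 at the transition state. As to the look of this saddle point, the blind forecast that the transition state would be early holds: this is an early transition state.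

Energies next. Energies are given in electronic energy at ωB97M-V/def2-TZVP//B3LYP-D3(BJ)/def2-SVP in the gas phase and a barrier is counted from the complex of the two partners, unless something else is named. The frontier orbitals belong here too: partner B offers the HOMO of partner B at -5.7 eV at B3LYP-D3(BJ)/def2-SVP, and partner A offers the LUMO of partner A at -1.5 eV at B3LYP-D3(BJ)/def2-SVP. The gap from the HOMO of partner B to the LUMO of partner A at B3LYP-D3(BJ)/def2-SVP, 4.2 eV, is smaller than the gap from the HOMO of partner A to the LUMO of partner B at B3LYP-D3(BJ)/def2-SVP, 8.3 eV.

Pulling the saddle point apart into its two halves, the calculation has an electronic distortion energy of partner A of 25.8 kcal/mol at B3LYP-D3(BJ)/def2-SVP in the gas phase. Partner B comes with an electronic distortion energy of partner B of 6.7 kcal/mol at B3LYP-D3(BJ)/def2-SVP in the gas phase. The two halves then meet with an electronic interaction energy of -19.4 kcal/mol between the two distorted partners at the transition state at B3LYP-D3(BJ)/def2-SVP in the gas phase. The 25.8 kcal/mol of electronic energy to distort partner A, the 6.7 kcal/mol of electronic energy to distort partner B and the electronic interaction energy of -19.4 kcal/mol between them add up to the barrier of 13.1 kcal/mol in electronic energy above the separated molecules at B3LYP-D3(BJ)/def2-SVP in the gas phase.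

Over the whole step the computed path has a reaction energy that comes to -24.0 kcal/mol in electronic energy between the minima at the two ends of the path at ωB97M-V/def2-TZVP//B3LYP-D3(BJ)/def2-SVP in the gas phase. The climb from the complex comes out as a 26.9 kcal/mol barrier in electronic energy above the complex of the two partners at ωB97M-V/def2-TZVP//B3LYP-D3(BJ)/def2-SVP in the gas phase. The blind forecast of 17.0 kcal/mol for the barrier in electronic energy above the complex of the two partners at ωB97M-V/def2-TZVP//B3LYP-D3(BJ)/def2-SVP in the gas phase was 9.9 kcal/mol too low.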